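Only the structures could be seen before the forecast was made, along with the bonds that change, the level and the medium. Nothing of the energies, the lengths or the bond orders could be seen.

The step as drawn is `ClC(Cl)(Cl)[C:8]([O:6][C@H:4](C1CC1)[CH:9]=[CH2:2])=[NH:1]>>ClC(Cl)(Cl)[C:8](=[O:6])[NH:1][CH2:2]/[CH:9]=[CH:4]/C1CC1`. As drawn, from left to right, this step is a [3,3]-sigmatropic rearrangement of an allylic imidate to an amide (the Overman type). C8 carries the trichloromethyl group, a double bond to N1 and a single bond to O6. O6 is joined to C4, and C4 bears one hydrogen, the cyclopropyl group and C9. C9 and C2 share the double bond of the vinyl end, and N1 carries one hydrogen. Going to the product, N1-C2 forms and O6-C4 breaks. C8-O6 rises to a double bond and N1-C8 drops to a single bond. C4-C9 rises to a double bond and C9-C2 drops to a single bond. The new alkene is drawn trans and bears the cyclopropyl group on C4. These changes run through the six atoms N1, C8, O6, C4, C9 and C2.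

The forecaster reasoned that an amide carbonyl gained at the cost of an imine and an ether would give a large driving force. It thought that the trichloromethyl group would make the amide especially stable. From such a strongly downhill step one would expect an early transition state. The forecaster expected the forming N1-C2 bond to be still long at that point. It expected the breaking O6-C4 bond to be only modestly stretched. On the barrier, the forecaster reasoned that the chlorines would draw electrons from C8 and make N1 less nucleophilic. That pull should raise the barrier relative to an unsubstituted imidate. The electron-rich allyl fragment should lower it. The forecaster reasoned that the cyclopropyl group on C4 would be a good donor toward positive character at that allylic carbon. It judged that this donor would bring the barrier a little lower still.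

The setting, unless another is named: electronic energy, ωB97M-V/def2-TZVP//B3LYP-D3(BJ)/def2-SVP, the gas phase, with a barrier measured from the minimum at the reactant end of the path. The calculation gives a barrier of 32.0 kcal/mol at ωB97M-V/def2-TZVP//B3LYP-D3(BJ)/def2-SVP in the gas phase, in electronic energy, above the minimum at the reactant end of the path. The blind forecast of 28.0 kcal/mol for the barrier in electronic energy above the minimum at the reactant end of the path at ωB97M-V/def2-TZVP//B3LYP-D3(BJ)/def2-SVP in the gas phase turned out 4.0 kcal/mol too low. The overall step comes with a reaction energy of -17.3 kcal/mol at ωB97M-V/def2-TZVP//B3LYP-D3(BJ)/def2-SVP in the gas phase, in electronic energy, between the minima at the two ends of the path. From end to end, the path runs in one stage. The saddle point on this path is a chair: the six atoms of the ring in which the bonds form and break lie roughly as in the chair form of cyclohexane.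

Bond orders are Wiberg bond orders in the IAO basis and charges are IAO charges, at B3LYP-D3(BJ)/def2-SVP. Around C8 the optimised structure has a bond order of 1.38 for C8-O6 at the transition state and a bond order of 1.60 for N1-C8. Along the allyl chain stand a bond order of 1.32 for C4-C9 and a bond order of 1.61 for C9-C2. Among the charges, the path opens with a charge of -0.33 e on O6 at the reactant end of the path and comes to a charge of -0.46 e on O6 at the transition state. The terminal carbon pairs a charge of -0.27 e on C2 at the reactant end of the path with a charge of -0.16 e on C2 at the transition state.

How far have the two drawn bond changes come? The forming and the breaking bond carry a bond order of 0.22 for N1-C2 and a bond order of 0.33 for O6-C4. N1-C2 has made 22% of its change in bond order, and O6-C4 has made 62% of its change in bond order. The two forming and breaking bonds have made 42% of their change in bond order on average. The blind forecast that the transition state would be early does not hold: the transition state is central. Measured by those shares, O6-C4 is further along than N1-C2 at the transition state. Turning to their sequence, along the path O6-C4 changes before N1-C2. The pair comes with a synchronicity of 0.53 at the transition state.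

The distances remain. For the breaking bond the path opens with O6-C4 measuring 1.46 Å at the reactant end of the path and continues to O6-C4 measuring 2.03 Å at the transition state. The forecast of 2.05 Å for O6-C4 turned out 0.02 Å too long, which counts as a hit. For the forming bond the path closes on N1-C2 measuring 1.45 Å at the product end of the path. Back along the path stands N1-C2 measuring 2.35 Å at the transition state. The forecast of 2.15 Å for N1-C2 turned out 0.20 Å too short.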